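`C/[C:7](CC#N)=[S+:6]\[O-:3].COC(=O)[CH:4]=[CH2:8]>>COC(=O)[C@H:4]1[O:3][S:6][C@:7](C)(CC#N)[CH2:8]1`

`CC(C)/[C:7](C)=[S+:6]/[O-:3].COC(=O)[CH:4]=[CH2:8]>>COC(=O)[C@@H:4]1[O:3][S:6][C@@:7](C)(C(C)C)[CH2:8]1`

The two reactions shown share their class: either one, taken from left to right as drawn, is a 1,3-dipolar cycloaddition of a sulfine (a thiocarbonyl oxide) to an alkene.

One group separates the two drawings: the cyanomethyl member has a cyanomethyl group on C7, where the isopropyl member has an isopropyl group. The left-hand side of each reaction holds two molecules. One is the sulfine, with the double bond C7-S6, O3 attached to S6, a positive formal charge on S6 and a negative one on O3. The other is the alkene, with the double bond C8-C4 and an ester group on C4. The right-hand side holds one molecule, a ring of five atoms running O3, S6, C7, C8, C4 and back to O3, with both formal charges gone. Two bonds appear there: C7-C8 forms between the sulfine carbon and the methylene end of the alkene, and O3-C4 forms between the sulfine oxygen and the ester-bearing carbon. What goes is one bond of each double bond: C7-S6 drops to a single bond, and C8-C4 drops to a single bond. On both sides the changed group sits directly on C7, one of the atoms whose bonds change. The cyanomethyl group is attached through its methylene carbon, which puts its cyano group one carbon away from C7; the isopropyl group is attached through its central carbon.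

A reaction energy is, for both members, the difference between the separate, relaxed molecules of the two sides, left-hand side subtracted from right-hand side; the same structures, those optimised at B3LYP-D3(BJ)/def2-SVP, are used at both levels; neither the kind of energy nor the medium changes: each number is an electronic reaction energy in the gas phase; reaction energies are ranked with their signs, the more negative being the lower, and not ranked at 1.0 kcal/mol or less apart.

For the reaction energy at B3LYP/def2-SVP the calculation returns -28.5 kcal/mol for the cyanomethyl member and -25.8 kcal/mol for the isopropyl member; the two differ by 2.7 kcal/mol, with the cyanomethyl member the lower.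

At B3LYP-D3(BJ)/def2-SVP the reaction energy of the cyanomethyl member is -36.9 kcal/mol and that of the isopropyl member -34.7 kcal/mol, so that the cyanomethyl member lies 2.2 kcal/mol lower.

Subtracting the cyanomethyl member's reaction energy from the isopropyl member's gives the energy of a formal exchange: the isopropyl member's reaction forwards, the cyanomethyl member's backwards.

The step from B3LYP/def2-SVP to B3LYP-D3(BJ)/def2-SVP changes the reaction energy of the cyanomethyl member by -8.4 kcal/mol and that of the isopropyl member by -8.9 kcal/mol; the difference reads +2.7 kcal/mol at B3LYP/def2-SVP and +2.2 kcal/mol at B3LYP-D3(BJ)/def2-SVP and so changes by 0.5 kcal/mol.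

In this class, where 495 pairs of 378 reactions are counted, one reaction energy shifts by 9.3 kcal/mol and a pair's difference by 0.5 kcal/mol (median sizes); in eight pairs out of ten the difference changes by 1.2 kcal/mol at most; of 386 pairs with a lower member at B3LYP/def2-SVP, that member is still the lower at B3LYP-D3(BJ)/def2-SVP in 357, the other one in none, and the call is too close in 29; the pairs counted for the class include this pair.

Looking ahead to the next pair of this class, estimate the difference at B3LYP-D3(BJ)/def2-SVP by the one at B3LYP/def2-SVP; eight times out of ten the two lie within 1.2 kcal/mol; of the 386 ranked pairs the ranking survives in 357; for a single reaction energy the median shift is 9.3 kcal/mol: at least twice a difference's 0.5 kcal/mol; whether either level is right in itself, these counts do not say.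

This pair's own difference changes by 0.5 kcal/mol between the two settings, within the rule's 1.2 kcal/mol; the ranking is the same both times: the cyanomethyl member lies lower at B3LYP/def2-SVP and at B3LYP-D3(BJ)/def2-SVP.

How often such an estimate holds was counted on some computed cases of the class; for further cases it may hold less often.

The def2-SVP basis is too small for the bonds of oxidised sulfur. For steps of this kind the more reliable ωB97M-V/def2-TZVP puts the reaction energy about 8 kcal/mol higher than B3LYP-D3(BJ)/def2-SVP does.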